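Which bonds have to be made and broken in `C[C:3]#[N+:9][C-:8](c1ccc([N+](=O)[O-])cc1)[CH:2]=[CH2:1]>>C[C:3]1=[N:9][C:8](c2ccc([N+](=O)[O-])cc2)=[CH:2][CH2:1]1`?

The step drawn here, read from left to right, is a 1,5-electrocyclisation of a C-vinyl nitrile ylide.

One bond has to be made: C3-C1 forms, joining the carbon that bears the methyl group to the terminal carbon of the vinyl group. No bond has to be broken outright. The other three changes are changes of order. C3-N9, drawn as a triple bond in the reactant, is drawn as a double bond in the product. C8-C2, drawn single, rises to a double bond. C2-C1, drawn double, drops to a single bond.

What stands at these atoms in the reactant? It is an open chain that runs C3, N9, C8, C2, C1. C3 bears the methyl group and has N9 as its other neighbour. N9 carries a formal positive charge and C8 a formal negative charge. C8 also bears the aryl group, a phenyl ring with a nitro group para to C8. C2 is the inner carbon of the vinyl group and bears one hydrogen. C1 is the terminal carbon and bears two.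

What is new in the product? The ends of the chain are joined, closing a five-membered ring of four carbons and one nitrogen. That ring holds two double bonds, and C1 is its one saturated atom, lying between C2 and C3 with its two hydrogens. The formal charges on N9 and C8 are gone, and the nitro group keeps its own. No hydrogen changes its atom, and the methyl and aryl groups stay on C3 and C8.

Both barriers are electronic energies in the gas phase, counted from the reactant at its lowest located minimum, on geometries from B3LYP-D3(BJ)/def2-SVP. At B3LYP-D3(BJ)/def2-SVP this step's barrier is 11.7 kcal/mol, at ωB97M-V/def2-TZVP 9.0 kcal/mol: a move by -2.7 kcal/mol. Of its class 66 steps are computed alike: for them that move has a median of -2.7 kcal/mol, and eight of ten lie between -3.4 kcal/mol and -2.2 kcal/mol: this step lies inside that span. The barrier at B3LYP-D3(BJ)/def2-SVP with the class's median added came within 0.7 kcal/mol of the barrier at ωB97M-V/def2-TZVP in eight of ten or more of these steps: allow for as much on a next step of the class. For this step the sum is 9.0 kcal/mol and the barrier at ωB97M-V/def2-TZVP 9.0 kcal/mol: 0.0 kcal/mol apart, within the allowance; taken as it is, the barrier at B3LYP-D3(BJ)/def2-SVP misses that at ωB97M-V/def2-TZVP by 2.7 kcal/mol; this step is itself among the 66 steps counted.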